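Look at the two ends of this step with me, as somebody did who had only the drawings. The forecaster thought at once of a hydrogen that would hop along the chain while the chain would come apart. You can read the bookkeeping off the structures yourself. The reactant is `CNCC(N)=O`, and with its labels it reads `N[C:4](=O)[CH2:8][NH:5][CH3:9]`. H9 sits on the methyl carbon C9. The amide carbon C4 is bonded to the methylene carbon C8. N5 stands between C8 and C9. On the product side you find `N[CH:4]=O` and `[CH2:9]=[NH+:5][CH2-:8]`. What must happen, then? C9-H9 breaks, C4-H9 forms, and C8-C4 breaks. The reacting atoms form a ring of five atoms at the saddle point.

Now the reasoning toward the guesses. The forecaster reasoned that the amino group on C4 would make this carbon a poor taker of the hydrogen. It reasoned that C8-C4 would be an ordinary single bond with nothing on either end to weaken it, a mistaken premise, since the amine nitrogen N5 on C8 does weaken this bond. The forecaster judged that the charge-separated fragment would be costly with no medium around it. The climb was therefore expected to be high. The transition state should, in the forecaster's view, come late on the way. The forecaster pictured C8-C4 as largely broken there, and it thought that C9-H9 would be stretched but would still keep some hold on the hydrogen.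

What does the calculation find? Begin with the geometry, and with the carbon-carbon bond. The optimised reactant has C8-C4 at 1.54 Å at the reactant end of the path, and the saddle point has C8-C4 at 2.16 Å at the transition state. The forecast of 2.15 Å for C8-C4 was 0.01 Å too short, which counts as a hit.

And the hydrogen that leaves the methyl group? You start from C9-H9 at 1.11 Å at the reactant end of the path and arrive at C9-H9 at 1.55 Å at the transition state. For this distance, the forecast of 1.45 Å for C9-H9 was 0.10 Å too short, which counts as a hit. The new bond to the amide carbon shows C4-H9 at 1.29 Å, and it ends as C4-H9 at 1.12 Å at the product end of the path.

How far have the bonds come, counted by something other than distance? A word on the measure: charges are IAO charges and bond orders are Wiberg bond orders in the IAO basis, at B3LYP-D3(BJ)/def2-SVP. By that measure, the bond order of C8-C4 at the transition state, 0.36, and that of C9-H9, 0.35, are about the same. The bond that forms has a C4-H9 bond order of 0.57 at the transition state. The two bonds to N5 also take part, with a C8-N5 bond order of 1.29 and a C9-N5 bond order of 1.24. On average the three forming and breaking bonds stand at 63% of their change in bond order. That brings you to the place of the saddle point on the path: the blind forecast that the transition state would be late holds: the saddle point is late. You may also ask whether the path pauses anywhere; the path runs in one stage.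

Only now the energies. The convention comes once: the level is ωB97M-V/def2-TZVP//B3LYP-D3(BJ)/def2-SVP in the gas phase and the energies are given in electronic energy, unless something else is named; a barrier is counted from the minimum at the reactant end of the path. Between the two minima the calculation gives a reaction energy in electronic energy between the minima at the two ends of the path at ωB97M-V/def2-TZVP//B3LYP-D3(BJ)/def2-SVP in the gas phase that comes to 52.7 kcal/mol. How high is the saddle point? With the functional of the geometries you get a barrier of 67.4 kcal/mol in electronic energy above the minimum at the reactant end of the path at B3LYP-D3(BJ)/def2-SVP in the gas phase. A second functional yields a barrier of 73.5 kcal/mol in electronic energy above the minimum at the reactant end of the path at M06-2X/def2-TZVP//B3LYP-D3(BJ)/def2-SVP in the gas phase. The value to be judged is a barrier of 73.8 kcal/mol in electronic energy above the minimum at the reactant end of the path at ωB97M-V/def2-TZVP//B3LYP-D3(BJ)/def2-SVP in the gas phase. Against that number, the blind forecast of 68.0 kcal/mol for the barrier in electronic energy above the minimum at the reactant end of the path at ωB97M-V/def2-TZVP//B3LYP-D3(BJ)/def2-SVP in the gas phase was 5.8 kcal/mol too low.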